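`C/[N+:5]([O-:3])=[CH:7]/C1CC1.NC(=O)[CH:6]=[CH2:9]`

Look for C7-C9 and O3-C6, the two bonds that have to be made, in this reaction: `C/[N+:5]([O-:3])=[CH:7]/C1CC1.NC(=O)[CH:6]=[CH2:9]>>C[N:5]1[O:3][C@H:6](C(N)=O)[CH2:9][C@@H:7]1C1CC1`. As drawn, from left to right, this step is a 1,3-dipolar cycloaddition of a nitrone to an alkene.

What has to give way in exchange? Compare the two sides and you find two double bonds. C7-N5 drops to a single bond. C9-C6 drops to a single bond. Neither pair of atoms comes apart, and you will find no bond on the left that is missing altogether on the right.

Now take the partners one at a time. The nitrone is `C/[N+:5]([O-:3])=[CH:7]/C1CC1`. What does N5 carry? It has a methyl group, the oxygen O3 and the double bond to C7. As drawn, N5 bears a formal plus charge and O3 a formal minus charge, and O3 is bonded to N5 alone. C7 has one hydrogen and a cyclopropyl group. That group is a three-membered carbon ring as drawn.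

The alkene is `NC(=O)[CH:6]=[CH2:9]`. Which end is which? C9 is the bare end, a methylene with two hydrogens and no group on it. C6 has one hydrogen and a primary amide group, attached through the amide's carbonyl carbon. You can see, then, that the groups of the two partners stand on C7 and on C6, while C9 carries none.

Where do all these atoms end up? Look at the product, `C[N:5]1[O:3][C@H:6](C(N)=O)[CH2:9][C@@H:7]1C1CC1`. Follow its ring round with your finger: N5 to O3, O3 to C6, C6 to C9, C9 to C7, and C7 back to N5. The ring has five members, and the two new bonds are what closes it. The nitrogen-oxygen bond stays in place as a single bond, and the formal charges are gone. N5 keeps its methyl group. C6 keeps the amide group and C7 the cyclopropyl group, and both carbons are drawn as stereocentres. C9 is now a ring methylene between them.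

And the shape of the transition state for this step? In the calculation it is exo, with the amide's carbonyl group s-cis to the reacting C9-C6 double bond.

At B3LYP-D3(BJ)/def2-SVP in the gas phase: electronic energies, counted from the complex of the two partners; a bond's progress is the share made of its change in Wiberg bond order between the path's two ends. This step's barrier is 17.6 kcal/mol and its reaction energy -16.4 kcal/mol. The saddle point has C7-C9 at 2.07 Å (bond order 0.46) and O3-C6 at 2.18 Å (bond order 0.32). There the two forming bonds have come 40% of their way on the mean; in its class, 415 steps computed alike, the median is 39% and eight of ten lie between 30% and 42%: this step lies inside that span. Halved at the median of their reaction energies, -20.9 kcal/mol, these steps show a median of 37% at the saddle points of the more downhill half and of 41% in the other half: in this class the bonds have come less far at the saddle points of the more downhill steps; this step is of the less downhill half. Three classes computed alike, in the order of their median reaction energies, each with that median and with the median of how far the bonds have come at its saddle points: 205 steps of the kind a 1,3-dipolar cycloaddition of a nitrile sulfide to an alkyne: -75.4 kcal/mol, 18%; this step's own class, 415 steps: -20.9 kcal/mol, 39%; 158 steps of the kind a loss of carbon monoxide from a furan-2,3-dione to an alpha-oxoketene: +18.8 kcal/mol, 69%. Within 9 points of the median of this step's class: there lie eight of ten or more of its steps, and so much a next step of the class has to allow for; less far the more downhill that next step is.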